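The forecaster could see the structures and the bonds that change. It could not see one computed number. So I start where it started, with the drawing alone.

Here is the step as drawn: `Clc1cccc([N:8]=[N+:1]=[N-:6])c1.O=C1OC[CH:9]=[CH:3]1>>O=C1OC[C@@H:9]2[N:6]=[N:1][N:8](c3cccc(Cl)c3)[C@H:3]12`.

As drawn, from left to right, this step is a 1,3-dipolar cycloaddition of an azide to an alkene.

Partner A is `[N-:6]=[N+:1]=[N:8]c1cccc(Cl)c1`, which bears N1, N6 and N8, and partner B is `O=C1[CH:3]=[CH:9]CO1`, which bears C3 and C9.

I read the drawing first. N8 carries the chlorophenyl ring, with the chlorine in the meta position. N6 is the terminal nitrogen, and N1 stands between N6 and N8. In partner B, C3 is joined to the carbonyl carbon. C9 is joined to the ring methylene. Two bonds must form: N8-C3 and N6-C9. N8-N1 drops to a single bond. C3-C9 drops to a single bond. The product has a new ring of five atoms, made of N1, N6, N8, C3 and C9, and it shares an edge with the ring of partner B.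

Now the forecaster's thinking. The forecaster reasoned that the ester carbonyl would draw electron density from C3. It reasoned that the largest empty-orbital coefficient would lie on the remote carbon C9. On the azide it mistakenly expected the donating filled orbital to sit mainly on N6, though that orbital is larger on the substituted nitrogen N8, the nucleophilic end. From that mistaken premise it thought N8 would be less nucleophilic, and it also thought that the chlorophenyl ring would get in the way of its approach. It concluded that N6 reaching toward C9 would be the main interaction. It expected N6-C9 to be clearly tighter than N8-C3 at the saddle point.

Then the cost. The forecaster argued that the azide would have to bend and that the alkene would give up some conjugation with the carbonyl. It judged that the carbonyl's activation would help pay for this. It guessed a figure for the barrier from there. It inferred that the transition state would be central.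

Now I turn to the calculation, one item at a time. Is there a single saddle point between the two sides?

The path runs in one stage. That saddle point carries a single imaginary frequency of 394i cm-1.

I want a scale for the new bonds, so I take the finished ring. The product structure has an N8-C3 distance of 1.46 Å at the product end of the path and an N6-C9 distance of 1.48 Å.

Now the saddle point, one bond at a time. The optimised structure has an N6-C9 distance of 2.06 Å at the transition state. The forecast of 2.10 Å for N6-C9 came out 0.04 Å too long, which counts as a hit.

I go on to the other new bond. Here the structure shows an N8-C3 distance of 2.10 Å. The forecast of 2.30 Å for N8-C3 came out 0.20 Å too long.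

Distances are one measure. I also want the electrons.

By bond order is meant the Wiberg bond order in the IAO basis, by charge the IAO charge, at B3LYP-D3(BJ)/def2-SVP.

For the new bonds I read a bond order of 0.34 for N8-C3 at the transition state and a bond order of 0.41 for N6-C9. The old bonds inside the partners stand at a bond order of 1.42 for N8-N1, a bond order of 1.45 for C3-C9 and a bond order of 2.05 for N6-N1.

How far have the new bonds come? N8-C3 has made 35% of its change in bond order, and N6-C9 has made 42% of its change in bond order. On average the two forming bonds stand at 38% of their change in bond order. The saddle point also has a synchronicity of 0.91 at the transition state. The blind forecast that the transition state would be central does not hold: the saddle point is early.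

Energies come last. I fix the convention now.

Unless something else is named, barriers are counted from the separated molecules and given in electronic energy, in the gas phase, at B3LYP-D3(BJ)/def2-TZVP//B3LYP-D3(BJ)/def2-SVP.

I take the whole step first. It has a reaction energy that comes to -16.5 kcal/mol in electronic energy between the separate, relaxed molecules of the two sides at B3LYP-D3(BJ)/def2-TZVP//B3LYP-D3(BJ)/def2-SVP in the gas phase.

Next I ask what the change of shape costs. The azide side needs 23.5 kcal/mol of electronic energy to distort partner A into its transition-state shape at B3LYP-D3(BJ)/def2-SVP in the gas phase. The other molecule needs 8.8 kcal/mol of electronic energy to distort partner B into its transition-state shape at B3LYP-D3(BJ)/def2-SVP in the gas phase. Against that bill stands an electronic interaction energy of -19.9 kcal/mol between the two distorted partners at the transition state at B3LYP-D3(BJ)/def2-SVP in the gas phase.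

Now the height of the climb.

The barrier in electronic energy above the separated molecules in the gas phase, always with the saddle point and the minima on both sides as optimised at B3LYP-D3(BJ)/def2-SVP, comes to 12.3 kcal/mol at B3LYP-D3(BJ)/def2-SVP, 19.5 kcal/mol at ωB97M-V/def2-TZVP, 16.4 kcal/mol at ωB97X-D/def2-SVP, 21.6 kcal/mol at ωB97X-D/def2-TZVP and 17.3 kcal/mol at B3LYP-D3(BJ)/def2-TZVP.

The blind forecast of 17.5 kcal/mol for the barrier in electronic energy above the separated molecules at B3LYP-D3(BJ)/def2-TZVP//B3LYP-D3(BJ)/def2-SVP in the gas phase came out 0.2 kcal/mol too high, which counts as a hit. On the same geometries the more reliable ωB97M-V/def2-TZVP gives this step a reaction energy of -25.6 kcal/mol.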